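Bonds to make and break in `COC(=O)[C:3]1=[C:8](C(F)(F)F)[CH2:6][N:2]=[N:4][CH2:7]1>>COC(=O)[C:3]([C:8](C(F)(F)F)=[CH2:6])=[CH2:7].[N:2]#[N:4]`: C6-N2 and C7-N4 are the two that break, and the four others are changes of order between atoms already bonded. The step drawn here, read from left to right, is a retro-Diels-Alder loss of dinitrogen from a 3,6-dihydropyridazine to a diene.

The reactant is a six-membered ring of four carbons and two nitrogens, running C3, C8, C6, N2, N4, C7 and back to C3. Two double bonds are drawn in it, one between C3 and C8 and one between N2 and N4. C6 and C7 are the ring's two methylene carbons: C6 links C8 to N2, and C7 links C3 to N4. C3 carries the methyl ester group, attached through its carbonyl carbon, and C8 carries the trifluoromethyl group. The two substituents differ, so the two bonds that break differ as well: C6-N2 lies on the side of the trifluoromethyl group, C7-N4 on the side of the ester group. Nothing is charged as drawn, and no hydrogen moves: C6 and C7 each bear two hydrogens on both sides of the arrow.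

N4-N2 rises to a triple bond, and that pair of atoms leaves as dinitrogen. C6-C8 rises to a double bond, C3-C7 rises to a double bond, and C8-C3 drops to a single bond. The ring is gone, and the open-chain diene has C6 and C7 as its two methylene ends.

The geometries come from B3LYP-D3(BJ)/def2-SVP; the barriers, electronic energies in the gas phase, count from the reactant at its lowest located minimum. Between B3LYP-D3(BJ)/def2-SVP and B3LYP-D3(BJ)/def2-TZVP this step's barrier moves by -1.8 kcal/mol: from 9.0 kcal/mol to 7.2 kcal/mol. In its class, 326 steps computed alike, the same change comes to -1.7 kcal/mol in the median and to between -2.0 kcal/mol and -1.2 kcal/mol in eight of ten: this step lies inside that span. In eight of ten or more of these steps the class's median, added to the barrier at B3LYP-D3(BJ)/def2-SVP, gave the barrier at B3LYP-D3(BJ)/def2-TZVP to within 0.5 kcal/mol: on a next step of the class computed alike allow for that much. For this step the sum is 7.3 kcal/mol and the barrier at B3LYP-D3(BJ)/def2-TZVP 7.2 kcal/mol: 0.1 kcal/mol apart, within the allowance.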